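The ring of atoms in which the bonds change is read from this reaction: `C/[N+:3]([CH2-:9])=[CH:5]\C.C1CC1[C:6]#[CH:7]>>C[N:3]1[CH2:9][CH:7]=[C:6](C2CC2)[C@@H:5]1C`.

The step drawn here, read from left to right, is a 1,3-dipolar cycloaddition of an azomethine ylide to an alkyne.

What does each molecule bring to that ring? The ylide `[CH2-:9]/[N+:3](C)=[CH:5]/C` brings three atoms, C9, N3 and C5. N3 carries the positive formal charge and C9, a methylene end, carries the negative one, while C5-N3 is drawn as a double bond. The alkyne `[CH:7]#[C:6]C1CC1` brings two atoms, C6 and C7, joined by a triple bond.

Which bonds are new on the product side? Two bonds form: C5-C6 and C9-C7. The product `C[C@H]1C(C2CC2)=CCN1C` is a single molecule built on a five-membered ring of one nitrogen and four carbons.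

Which bonds are gone? No bond breaks outright. C5-N3 drops to a single bond. C6-C7, a triple bond in the alkyne, is the double bond of the new ring. N3 and C9 carry no formal charge on the product side.

What sits at the reacting atoms? A methyl group sits on N3 and another on C5, and a cyclopropyl group sits on C6. C7 bears one hydrogen. The new bond C5-C6 places the methyl and cyclopropyl groups on neighbouring ring atoms. C5 is a stereocentre in the product, drawn as one enantiomer.

In this class two molecules become one; a reaction energy here is the product side's energy less the reactant side's, taken between the separate, relaxed molecules of the two sides; geometries, harmonic frequencies and energies are all computed at B3LYP-D3(BJ)/def2-SVP in the gas phase; 298.15 K, every species an ideal gas at 1 atm. For this step the calculation gives a reaction energy of -88.6 kcal/mol in electronic energy and of -68.7 kcal/mol in free energy: its correction is +19.9 kcal/mol. +15.8 kcal/mol is the entropy term by itself: two freely moving molecules have become one, which trades translation and rotation for vibration; the rest of the correction, +4.1 kcal/mol, is zero-point energy and thermal enthalpy. Leaving the class aside and counting all 22,021 computed steps in which two molecules become one, none larger than 28 non-hydrogen atoms, the middle one of the corrections is +18.1 kcal/mol; four in five stay between +16.1 kcal/mol and +19.7 kcal/mol; where no class is known, add 18.1 kcal/mol to the electronic reaction energy and keep a margin of 2.0 kcal/mol. The margin is too narrow for some kinds of joining, though, whose correction is only about 15 kcal/mol. Narrowed to this class (482 counted steps) the median correction is +17.9 kcal/mol and four in five fall between +16.3 kcal/mol and +19.5 kcal/mol; this step lies over that range. The finer rule puts the reaction energy in free energy of a further step of the class at its electronic reaction energy plus 17.9 kcal/mol, margin 1.6 kcal/mol, as far as that range reaches from the median; what the margin covers is the correction's spread, not the error of a reaction energy. For this step the count of molecules alone leads to -70.5 kcal/mol, the calculation to -68.7 kcal/mol: a gap of 1.8 kcal/mol, inside the count's margin of 2.0 kcal/mol. By the class's median, -88.6 kcal/mol plus 17.9 kcal/mol, the estimate for this step is -70.7 kcal/mol: a gap of 2.0 kcal/mol to the computed -68.7 kcal/mol, outside the class's margin of 1.6 kcal/mol; on this step the rule by the count of molecules is the closer of the two.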